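Bonds to make and break, read from `N#C[C:2]#[N+:9][O-:4].CC[C:5]#[C:6]C(=O)OC>>CC[c:5]1[o:4][n:9][c:2](C#N)[c:6]1C(=O)OC`: nothing breaks outright, and C2-C6 and O4-C5 are the new ones.

The step drawn here, read from left to right, is a 1,3-dipolar cycloaddition of a nitrile oxide to an alkyne.

The left side holds two molecules. The nitrile oxide is a short chain: a cyano group on C2, C2 joined to N9 by a triple bond, and N9 joined to O4, with a formal plus charge on N9 and a formal minus charge on O4. In the alkyne, C5 and C6 share the triple bond, C5 carries an ethyl group, C6 carries a methyl ester group, and neither bears a hydrogen. The right side is one molecule, an isoxazole with no formal charges: a five-membered ring with three atoms from the nitrile oxide (C2, N9, O4) and two from the alkyne (C5, C6). C2-N9 and C5-C6, drawn triple on the left, are ring bonds on the right. O4 is bonded to C5, the carbon with the ethyl group, and C2, with its cyano group, is bonded to C6, the carbon with the ester group.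

Reaction energies are differences between the separate, relaxed molecules of the two sides; the energies are electronic, in the gas phase; one set of geometries, optimised at B3LYP-D3(BJ)/def2-SVP, serves both levels. At B3LYP-D3(BJ)/def2-SVP this step's reaction energy is -85.6 kcal/mol; at B3LYP-D3(BJ)/def2-TZVP it is -80.1 kcal/mol; that is a shift of +5.5 kcal/mol. Among the 231 steps counted for this class, the median shift is +6.5 kcal/mol and eight of ten fall between +5.4 kcal/mol and +7.7 kcal/mol; this step is among those counted and lies inside that span. On a further step of the class, add 6.5 kcal/mol to the value at B3LYP-D3(BJ)/def2-SVP, and the result estimates its reaction energy at B3LYP-D3(BJ)/def2-TZVP; the margin is 1.2 kcal/mol, that span's farthest reach from its median; that margin is on the change of level alone. This step by the rule: -85.6 kcal/mol plus 6.5 kcal/mol comes to -79.1 kcal/mol; the value computed at B3LYP-D3(BJ)/def2-TZVP is -80.1 kcal/mol, a gap of 1.0 kcal/mol, inside the margin. This step's reaction energy is better taken from ωB97M-V/def2-TZVP, which on the same geometries gives -93.1 kcal/mol.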